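`COC(=O)[CH:4]=[N+:5]=[N-:6].C[N:2]=[CH2:8]`

How high is the barrier when methyl diazoacetate meets this imine, and what margin should I keep on a further reaction of the same class?

Let us begin with the ring of five reacting atoms at the saddle point, C4, N5, N6, N2 and C8, and with the reaction as drawn: `COC(=O)[CH:4]=[N+:5]=[N-:6].C[N:2]=[CH2:8]>>COC(=O)[C@@H:4]1[N:5]=[N:6][N:2](C)[CH2:8]1`. As drawn, from left to right, this step is a 1,3-dipolar cycloaddition of a diazo compound to an imine.

Three of those atoms come from the diazo compound, `COC(=O)[CH:4]=[N+:5]=[N-:6]`, which is methyl diazoacetate. C4 is its diazo carbon: it carries one hydrogen and the methyl ester group, and it is doubly bonded to N5. N5 is the middle atom of the chain and bears the formal positive charge. N6 is the terminal atom, doubly bonded to N5, and bears the formal negative charge.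

The other two atoms come from the imine, `[CH2:8]=[N:2]C`. C8 is a methylene end, carrying two hydrogens. N2 carries a methyl group and is doubly bonded to C8.

Two bonds form, and each of them joins the two molecules. C4-C8 forms between the diazo carbon and the methylene carbon. N6-N2 forms between the terminal nitrogen and the nitrogen that carries the methyl group. C4-N5 drops to a single bond, and C8-N2 drops to a single bond. The drawing shows N5 and N6 joined by a double bond on both sides of the arrow. No atom leaves either molecule.

The product is `COC(=O)[C@H:4]1[CH2:8][N:2](C)[N:6]=[N:5]1`. New in it is a ring with three nitrogens in a row, and the formal charges are gone. C4 now bears its hydrogen and the ester group as a stereocentre, drawn with one configuration, and C8 is a ring methylene.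

B3LYP-D3(BJ)/def2-SVP for energies, geometries and harmonic frequencies alike, ideal gases at 298.15 K and 1 atm each; in this class two molecules meet at the saddle point, and barriers count from the separated molecules. From electronic to Gibbs free energy a barrier adds three changes: zero-point energy, thermal enthalpy, and entropy times minus the temperature. The barrier goes from 18.2 kcal/mol in electronic energy to 32.0 kcal/mol in free energy: by +13.8 kcal/mol. Two molecules become one unit at the saddle point, so free motion turns into vibration: the entropy term alone comes to +12.9 kcal/mol. Four in five of 54 counted reactions of the class show a correction from +13.8 kcal/mol to +15.8 kcal/mol, median +14.7 kcal/mol; here it lies at the lower end of that range. A margin of 1.1 kcal/mol around the electronic barrier plus 14.7 kcal/mol took in at least four in five of these reactions: keep it for a further reaction. Here: 32.9 kcal/mol by the sum, 32.0 kcal/mol by the calculation: 0.9 kcal/mol apart, inside the margin.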